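Which bonds change in this cyclopentadiene, and what barrier does the step have?

Start with the groups on the ring of `C[C@@:1]1([CH:5]=O)[CH:3]=[CH:7][CH:6]=[C:8]1C(F)(F)F`. C1 bears a methyl group and a formyl group, whose carbon is C5. Its ring neighbour C8 bears the trifluoromethyl group. The other ring neighbour of C1 is C3, which bears a hydrogen, and C7 and C6 each bear a hydrogen as well. The step as drawn is `C[C@@:1]1([CH:5]=O)[CH:3]=[CH:7][CH:6]=[C:8]1C(F)(F)F>>C[C:1]1=[CH:3][CH:7]=[CH:6][C@:8]1(C(F)(F)F)[CH:5]=O`. The step drawn here, read from left to right, is a [1,5]-sigmatropic shift of an acyl group around a cyclopentadiene ring.

Now read the reactant along the ring. The molecule has a five-membered carbon ring. C1 is its one saturated atom, with four single bonds: to the methyl carbon, to C5, to C3 and to C8. These four partners are all different, and the drawing gives C1 a defined configuration. The other four ring atoms carry the two double bonds of the diene: C7-C3 is a double bond and C8-C6 is a double bond, with the single bond C6-C7 between them.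

C5 is the atom that changes its partner. The C5-C1 bond breaks and the new bond C5-C8 forms, so the formyl group ends on the neighbouring ring atom. C5 keeps its hydrogen and its double bond to oxygen. In the same step, C1-C3 rises to a double bond, C7-C3 drops to a single bond, C6-C7 rises to a double bond and C8-C6 drops to a single bond. The ring bond joining C1 and C8 is single on both sides of the arrow, and reactant and product are isomers.

In `C[C:1]1=[CH:3][CH:7]=[CH:6][C@@:8]1([CH:5]=O)C(F)(F)F`, the saturated ring atom is C8, which now bears both the trifluoromethyl group and the formyl group and has a defined configuration as drawn, while C1 bears the methyl group alone and stands in a ring double bond.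

In this class one molecule passes through the saddle point; level, geometries and harmonic frequencies: B3LYP-D3(BJ)/def2-SVP, gas phase; both barriers count from the reactant at its lowest located minimum. The energy that vibrations keep at absolute zero, the zero-point energy, differs between starting point and saddle point: that difference is added. The barrier goes from 25.6 kcal/mol in electronic energy to 24.2 kcal/mol with zero-point energy: by -1.4 kcal/mol. 145 reactions counted for the class: a median correction of -1.0 kcal/mol, four in five between -1.5 kcal/mol and -0.8 kcal/mol. For a further reaction of the class: its electronic barrier less 1.0 kcal/mol, margin 0.5 kcal/mol: enough in at least four of five counted reactions. 25.6 kcal/mol less 1.0 kcal/mol leaves 24.6 kcal/mol; computed: 24.2 kcal/mol; the gap, 0.4 kcal/mol, lies inside the margin.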